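What could the forecaster see, and what was hidden? It could see the drawn structures: `O[CH:9]=[CH2:7]` and `C[C:2](C)=[CH:3]O` as the two reactants, and `C[C:2]1(C)[C@@H:9](O)[CH2:7][C@H:3]1O` as the one product. It was given the bonds that change. C2-C9 forms and C3-C7 forms, and a ring of four carbon atoms stands in the product. C2-C3 drops to a single bond, and C9-C7 drops to a single bond. C2 bears two methyl groups, C3 and C9 each bear a hydroxyl group, and C7 is a methylene end. Hidden from it was every number of the calculation.

How did it reason toward the two lengths? The forecaster reasoned that a flat, even approach of two alkenes would be unfavourable, so that one new bond should be much more developed than the other at the saddle point. It thought C3-C7 would be the developed one, since that would leave spin or charge on C2 and on C9. To the forecaster these were the best places for such character, C2 with its two methyl groups and C9 next to its oxygen. It argued that the opposite choice would leave a primary centre on C7 and should be worse. C3-C7 was therefore expected to be close to a finished bond, and C2-C9 was expected to be long.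

What about the height? The forecaster assumed that neither partner would offer polar help to the other, so that the barrier should be high. It reasoned that the substituents on C9 and C2 would take something off the usual range for such closures. As to position, the forecaster judged that one bond would be essentially made and both double bonds heavily disturbed, so it expected a late transition state.

The energies are electronic energies at B3LYP-D3/TZVP in the gas phase, each side as the set optimised it, each molecule on its own: the energies and the saddle point come from the RGD1 data set, which assigned the saddle point to this reaction with a trained classifier and reports no path followed from it at a DFT level. Ours are the bond orders (Wiberg, IAO basis) and the IAO charges, at B3LYP-D3(BJ)/def2-SVP on the set's geometries.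

What has to be known about geometry is how near the carbon atoms stand at the saddle point, where the reacting atoms form a ring of four atoms. The optimised structure has C2-C9 at 2.06 Å at the transition state. For this bond, the forecast of 2.40 Å for C2-C9 was 0.34 Å too long. The other distance to ask about belongs to the methylene end, and the same structure shows C3-C7 at 2.37 Å. The forecast of 1.60 Å for C3-C7 was 0.77 Å too short.

A distance alone does not say how much bonding there is. What do the bond orders add? On the new bonds: the bond order of C3-C7 at the transition state, 0.21, is smaller than that of C2-C9, 0.40. The two former double bonds appear as C2-C3 with a bond order of 1.24 at the transition state and C9-C7 with a bond order of 1.17. Counted as shares of the whole change, C2-C9 has made 43% of its change in bond order, and C3-C7 has made 21% of its change in bond order. How even is that? The analysis yields a synchronicity of 0.67 at the transition state.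

Now the energies. How does the product stand against the reactants? The calculation finds a reaction energy that comes to -14.1 kcal/mol. For the way back there is a reverse barrier of 74.7 kcal/mol above the product. In the forward direction the saddle point means a barrier of 60.6 kcal/mol above the separate reactants. On that height, the blind forecast of 58.0 kcal/mol for the barrier was 2.6 kcal/mol too low.

One question remains: where does the saddle point stand between the two sides? Over both new bonds, the two forming bonds have made 32% of their change in bond order on average at the transition state. Regarding position, the blind forecast that the transition state would be late does not hold: this is an early transition state.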